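Look at what sits on the reacting atoms in `C[c:2]1[n:10][cH:5][cH:6][n:4][n:7]1.C/[CH:3]=[CH:8]/C(F)(F)F>>C[C@:2]12[N:10]=[CH:5][C@H:6]([N:4]=[N:7]1)[C@H:3](C)[C@H:8]2C(F)(F)F`: a methyl group on C2 of the ring, between N7 and N10, and a single hydrogen on C6, which lies between C5 and N4. On the alkene, C3 carries a methyl group and C8 a trifluoromethyl group, each of these carbons also has one hydrogen, and the two groups are drawn trans across the double bond. The step drawn here, read from left to right, is a Diels-Alder reaction of an azine with an alkene. The azine is a six-membered ring of three nitrogens and three carbons, with N4 and N7 bonded to each other. The alkene is a small open chain. The right-hand side is one bridged molecule. Two bonds form: C2-C8 joins the methyl-bearing ring carbon to the carbon with the trifluoromethyl group, and C6-C3 joins the ring carbon with the hydrogen to the carbon with the methyl group. No bond breaks outright in the drawing. C8-C3 drops to a single bond, and N7-N4 and N10-C5 are drawn as double bonds in the product. C2 and C6 are bridgeheads, linked by three two-atom bridges: N7-N4, N10-C5 and C8-C3. C2 is bonded to the methyl carbon, N7, N10 and C8; C6 to a hydrogen, C5, N4 and C3. C2, C3, C6 and C8 are all drawn as stereocentres. The comparison is of electronic energies in the gas phase; the two levels differ in how the energy is computed, not in the structures: the geometries are those of B3LYP-D3(BJ)/def2-SVP; each reaction energy is taken between the separate, relaxed molecules of the two sides. This step's reaction energy reads -13.5 kcal/mol at B3LYP-D3(BJ)/def2-SVP and -5.6 kcal/mol at B3LYP-D3(BJ)/def2-TZVP: a shift of +7.9 kcal/mol. Over 586 counted steps of this class, the median shift is +6.0 kcal/mol and eight of ten fall between +5.1 kcal/mol and +7.5 kcal/mol; this step, one of those counted, lies over that span. Given a further step of the class, add 6.0 kcal/mol to its reaction energy at B3LYP-D3(BJ)/def2-SVP to estimate the one at B3LYP-D3(BJ)/def2-TZVP, allowing 1.5 kcal/mol, that span's farthest reach from its median; the margin is on the shift between the two levels alone, not on how accurate either level is. This step by the rule: -13.5 kcal/mol plus 6.0 kcal/mol comes to -7.5 kcal/mol, where B3LYP-D3(BJ)/def2-TZVP gives -5.6 kcal/mol, a gap of 1.9 kcal/mol, outside the margin. For steps of this kind the more reliable ωB97M-V/def2-TZVP puts the reaction energy about 10 kcal/mol lower than B3LYP-D3(BJ)/def2-TZVP does, which would make it about -16 kcal/mol for this step.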